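A forecaster working blind had the structures in front of it, along with the bonds that change, the level and the medium; it had no number from the calculation. The drawing it worked from is `Br[C:1](CCCC/[CH:6]=[CH:9]/[CH:3]=[CH2:7])=[CH2:2]>>Br[C@:1]12CCCC[C@@H:6]1[CH:9]=[CH:3][CH2:7][CH2:2]2`. The step drawn here, read from left to right, is an intramolecular Diels-Alder reaction.

Start with the left side, which is one open chain. C1 carries the bromine and is double-bonded to C2, a methylene end. A run of four methylene carbons leads from C1 to C6. At C6 the diene begins: C6 is double-bonded to C9, C9 is singly bonded to C3, and C3 is double-bonded to C7, the other methylene end. The diene and the alkene therefore belong to one molecule. Reading across the arrow, C7-C2 and C6-C1 form as new bonds. C2-C1, C9-C6 and C7-C3 each drop to a single bond, and C3-C9 rises to a double bond. The product has two six-membered rings that share one bond. The path under study has a trans ring fusion at its saddle point.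

The forecaster reasoned that neither partner was activated electronically. It thought the diene a plain hydrocarbon and the bromine a weak perturbation. It expected an ordinary thermal barrier for unactivated partners, lowered a little by the intramolecular link. The forecaster expected the two new bonds to be unequal at the saddle point. It reasoned that C7-C2 would be the shorter bond because it would join two open terminal carbons. The forecaster expected C6-C1 to stay longer because C1 would be turning quaternary and this bond would also close the tether ring. It assumed that bond orders at the saddle point would stand midway, and it concluded that the transition state should lie central along the path.

How high is the climb? Unless something else is named, barriers are counted from the reactant at its lowest located minimum and given in electronic energy with zero-point energy, in the gas phase, at ωB97M-V/def2-TZVP//B3LYP-D3(BJ)/def2-SVP. For this step the calculation gives a barrier of 27.0 kcal/mol in electronic energy with zero-point energy above the reactant at its lowest located minimum at ωB97M-V/def2-TZVP//B3LYP-D3(BJ)/def2-SVP in the gas phase. The blind forecast of 27.0 kcal/mol for the barrier in electronic energy with zero-point energy above the reactant at its lowest located minimum at ωB97M-V/def2-TZVP//B3LYP-D3(BJ)/def2-SVP in the gas phase turned out exactly right, which counts as a hit. Over the whole step the calculation reports a reaction energy that comes to -41.5 kcal/mol in electronic energy with zero-point energy between the reactant and the product, each at its lowest located minimum at ωB97M-V/def2-TZVP//B3LYP-D3(BJ)/def2-SVP in the gas phase.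

Now the saddle point itself, which has a single imaginary frequency of 492i cm-1. Along the path the bonds change in one stage. The optimised structure there has C7-C2 at 2.21 Å at the transition state. The forecast of 2.15 Å for C7-C2 turned out 0.06 Å too short, which counts as a hit. The other new bond shows C6-C1 at 2.38 Å. The forecast of 2.40 Å for C6-C1 turned out 0.02 Å too long, which counts as a hit. For scale, the finished bonds come to C7-C2 at 1.53 Å at the product end of the path and C6-C1 at 1.54 Å.

Lengths are one measure of how far the change has gone, and bond orders are another. The bond orders are of Wiberg's kind, in the IAO basis and the charges are IAO charges, at B3LYP-D3(BJ)/def2-SVP. The two new bonds carry a bond order of 0.38 for C7-C2 at the transition state and a bond order of 0.29 for C6-C1. The outer links of the diene and the link of the alkene stand at a bond order of 1.51 for C7-C3, a bond order of 1.52 for C9-C6 and a bond order of 1.53 for C2-C1. The middle link of the diene has a bond order of 1.36 for C3-C9.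

The charges on the reacting carbons are worth a look as well. At the methylene end of the diene the calculation has -0.30 e on C7 at the reactant end of the path, then -0.26 e on C7 at the transition state. Its partner on the alkene goes from -0.30 e on C2 at the reactant end of the path to -0.28 e on C2 at the transition state. The chain-bearing diene carbon goes from -0.11 e on C6 at the reactant end of the path to -0.10 e on C6 at the transition state. The bromine-bearing carbon goes from -0.02 e on C1 at the reactant end of the path to -0.05 e on C1 at the transition state.

That leaves the progress of the two new bonds. C7-C2 has made 37% of its change in bond order, and C6-C1 has made 29% of its change in bond order. On average the two forming bonds stand at 33% of their change in bond order, with a synchronicity of 0.87 at the transition state. On the look of the saddle point, the blind forecast that the transition state would be central does not hold: the saddle point is early.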